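What has to change in `[CH:9]#[N+:5][NH-:1].C[Si](C)(C)[C:7](C)=[CH2:2]>>C[Si](C)(C)[C@@:7]1(C)[NH:1][N:5]=[CH:9][CH2:2]1`, and how high is the barrier of that step?

The step drawn here, read from left to right, is a 1,3-dipolar cycloaddition of a nitrile imine to an alkene.

Two bonds have to be made: C9-C2 and N1-C7. Neither molecule loses a bond outright. What gives way is multiple bonding: C9-N5 drops from a triple to a double bond, and C2-C7 drops to a single bond.

Now look at what carries these bonds. The nitrile imine `[CH:9]#[N+:5][NH-:1]` is a chain of three heavy atoms. C9 bears one hydrogen and is triply bonded to N5. N5 bears the formal positive charge and is singly bonded to N1, and N1 bears one hydrogen and the formal negative charge. Each end of this chain therefore carries a single hydrogen and nothing else.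

The alkene `[CH2:2]=[C:7](C)[Si](C)(C)C` has two different ends. C2 is a bare methylene end with two hydrogens, while C7 bears a methyl group and a trimethylsilyl group, joined through its silicon.

The pairing of the ends is fixed by the drawing: C9 joins the methylene end C2, and N1 joins C7, the carbon with the two substituents. At the saddle point the reacting atoms C9, N5, N1, C7 and C2 form a ring of five atoms.

The drawn product `C[C@@:7]1([Si](C)(C)C)[CH2:2][CH:9]=[N:5][NH:1]1` is a five-membered ring closed by the two new bonds, and both formal charges are gone from its nitrogens. C9 now bears its hydrogen and a double bond to N5. C7 now bears four different groups, the methyl group, the trimethylsilyl group, N1 and C2, and is drawn as a stereocentre.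

Geometries from B3LYP-D3(BJ)/def2-SVP; on them electronic energies in the gas phase, barriers from the complex of the two partners. The two molecules first bind to a complex that lies 7.8 kcal/mol below them at B3LYP-D3(BJ)/def2-SVP; from the separated molecules the saddle point stands at 1.3 kcal/mol: the barriers here count from the complex, where the climb starts. One caution: in a basis of this size each partner borrows the other's basis functions once the two are close, which lowers the complex and the transition state by a few kcal/mol against the separated molecules (basis-set superposition). Between B3LYP-D3(BJ)/def2-SVP and B3LYP-D3(BJ)/def2-TZVP this step's barrier moves by +0.8 kcal/mol: from 9.1 kcal/mol to 9.9 kcal/mol. Its class, 285 steps computed alike, has a median of +0.7 kcal/mol for that change, with eight of ten from +0.1 kcal/mol to +1.5 kcal/mol: this step lies inside that span. For a next step of this class computed alike: add the class's median to the barrier at B3LYP-D3(BJ)/def2-SVP and allow for 0.8 kcal/mol: in eight of ten or more of these steps the sum lay that near the barrier at B3LYP-D3(BJ)/def2-TZVP. For this step the sum is 9.8 kcal/mol and the barrier at B3LYP-D3(BJ)/def2-TZVP 9.9 kcal/mol: 0.1 kcal/mol apart, within the allowance; with nothing added the two barriers lie 0.8 kcal/mol apart; this step is one of the 285 steps counted.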